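Let us begin with what the drawing gives us. We have two small dipoles, `[O-:3][N+:5]#[C:7]Cl` and `[CH:7]#[N+:5][O-:3]`, and each meets the same alkene, `[CH2:4]=[CH:6]CN1C(=O)C=CC1=O`. Two bonds form, C7-C4 and O3-C6, while C4-C6 drops to a single bond and N5-C7 to a double bond, and the product carries a five-membered ring. C4 is the terminal alkene carbon and C6 the internal one. The one thing we change sits right on C7, an atom that gains a bond: chlorine in the chloro member, hydrogen in the hydrogen member.

What might that change do? The forecaster reasoned that chlorine would draw electron density out of the dipole and lower its unoccupied orbital. That should improve the orbital match with the alkene. The forecaster expected the chlorine-bearing dipole to bend toward the cyclic geometry more easily than the parent. The lone pairs on chlorine were expected to cancel part of the effect. The forecaster concluded that the chloro member should have the lower barrier, with a gap kept in check by those lone pairs.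

Unless something else is named, an energy here is an electronic energy at ωB97M-V/def2-TZVP on geometries from B3LYP-D3(BJ)/def2-SVP in the gas phase, and a barrier is counted from the separated molecules. The blind forecast that the chloro member would have the lower barrier holds: the barrier in electronic energy above the separated molecules at ωB97M-V/def2-TZVP//B3LYP-D3(BJ)/def2-SVP in the gas phase for the chloro member, 6.8 kcal/mol, is lower than that for the hydrogen member, 12.4 kcal/mol. On the size of the gap, the blind forecast of 2.0 kcal/mol for the gap by which the chloro member would lie below the other, both barriers taken in electronic energy above the separated molecules at ωB97M-V/def2-TZVP//B3LYP-D3(BJ)/def2-SVP in the gas phase, came out 3.6 kcal/mol too small. Set member against member, the barrier in electronic energy above the separated molecules at ωB97M-V/def2-TZVP//B3LYP-D3(BJ)/def2-SVP in the gas phase of the chloro member lies 5.6 kcal/mol below that of the hydrogen member.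

We turn now to the two transition states and take them one bond at a time. Charges are IAO charges and bond orders are Wiberg bond orders in the IAO basis, at B3LYP-D3(BJ)/def2-SVP. The group we changed stands on C7. The bond to look at now is C7-C4. C7-C4 at the transition state of the chloro member, 2.22 Å, is longer than that bond at the transition state of the hydrogen member, 2.15 Å. The bond at the other end of the dipole is O3-C6. O3-C6 at the transition state of the chloro member, 2.50 Å, is longer than that bond at the transition state of the hydrogen member, 2.45 Å.

Now we go back to the atom that carries the change. On C7 itself, the charge on C7 at the transition state of the chloro member, -0.04 e, is more positive than that at the transition state of the hydrogen member, -0.12 e. Across the other reacting atoms, the two members are about the same in the charge on O3, the charge on C4 and the charge on C6, all at the transition state.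

Where on the path do the two saddle points stand? The transition state is early in both members. And where the step ends, the reaction energy in electronic energy between the separate, relaxed molecules of the two sides at ωB97M-V/def2-TZVP//B3LYP-D3(BJ)/def2-SVP in the gas phase for the hydrogen member, -51.8 kcal/mol, is higher than that for the chloro member, -63.8 kcal/mol. We can also write one more pair of barriers on the board: the barrier in electronic energy above the separated molecules at B3LYP-D3(BJ)/def2-SVP in the gas phase for the chloro member, 1.1 kcal/mol, is lower than that for the hydrogen member, 7.1 kcal/mol.

And the C7-C4 distance at the transition state, does it go along with the barrier in this pair?

In this pair the lower barrier in electronic energy above the separated molecules at ωB97M-V/def2-TZVP//B3LYP-D3(BJ)/def2-SVP in the gas phase goes with the longer C7-C4 distance at the transition state.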